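Every bond stays in place across this step, and the pyridine ring with its methyl and methylthio groups, the urea link and the diaryl ether arm keep the same connections on both sides: `N(c1c(cc(nc1SC)C)SC)C([N:5]([CH:7]1[CH2:1][CH2:4][O:3][CH2:2][CH2:6]1)Cc1ccc(Oc2ccc(cc2)F)cc1)=O` The moving part is the chain C6-C2-O3-C4-C1-C7, which forms a ring through the bond between C7 and C6. What happens here is a tetrahydropyran ring leaving its chair. The ring is attached at C7 to N5, which also bears the urea carbonyl and a benzyl arm ending in a fluorophenoxy group, while the other urea nitrogen sits on the pyridine ring. N5 on C7 is equatorial in the starting chair. A neural network potential named OrbMol v2 produced the geometries and energies.

The forecaster began from the parent ring and reasoned that leaving the chair forced several ring bonds towards eclipsing, with a half-chair-like shape at the top. The oxygen, carrying no hydrogens, was taken to remove some eclipsing and flagpole contacts, while the short carbon-oxygen bonds tightened the ring, and these influences were judged to cancel roughly, leaving the ring to behave like its all-carbon relative. N5 was read as a planar, fully substituted urea nitrogen, with the hydrogen on C7 lying roughly in the urea plane to limit strain. The twist-boat offered pseudo-equatorial sites, and the forecaster had the ring twist in the direction that let N5 keep its position. Some extra crowding was anticipated at the top, as the torsions around C7 compressed and the C1 and C6 methylenes moved towards the benzyl and carbonyl groups. The distant pyridine and diaryl ether parts were left to relax, perhaps offering a slight contact that offset a little of that penalty. The forecaster therefore committed to a barrier slightly above the parent value and an end point near the parent value.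

The measure is gas-phase electronic energy, from the starting minimum. The step carries a barrier of 10.9 kcal/mol. The barrier is that of a single initial conformer. On the barrier the forecaster gave 10.8 kcal/mol, which is 0.1 kcal/mol too low. The end lies 6.3 kcal/mol above the start. For end minus start the guess came to 5.6 kcal/mol, 0.7 kcal/mol too low. The saddle point also gives 4.6 kcal/mol for the reverse step. Together these energies describe a single crossing between the ring's starting and final shapes. The potential mimics ωB97M-V in def2-TZVPD. The two minima are a chair and a twist-boat. The pucker reading takes the ring atoms C6, C2, O3, C4, C1 and C7 together, while the urea and the aromatic groups enter as substituents attached through N5. The total pucker of the ring reads 0.60 Å in the transition structure, against 0.58 Å in the chair and 0.80 Å in the twist-boat. The inverted chair lies beyond this step and was left out.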